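`CC[C:7]#[N+:3][CH2-:5].Fc1ccc([C:8]#[CH:2])cc1>>CC[C:7]1=[N:3][CH2:5][CH:2]=[C:8]1c1ccc(F)cc1`

`CC[C:7]#[N+:3][CH2-:5].CC[C:8]#[CH:2]>>CC[C:7]1=[N:3][CH2:5][CH:2]=[C:8]1CC`

One class holds both reactions shown: taken from left to right as drawn, either one is a 1,3-dipolar cycloaddition of a nitrile ylide to an alkyne.

The single change between the two structures is the group on C8: the 4-fluorophenyl member carries a 4-fluorophenyl group there, the ethyl member an ethyl group. The left-hand side of each reaction holds the same nitrile ylide, a chain of C5, N3 and C7 with C5 as its methylene carbon and a carbon-nitrogen triple bond, and a terminal alkyne, in which C8 and C2 are the triply bonded carbons and C2 bears hydrogen. Formal charges stand on N3, positive, and on C5, negative. The right-hand side of each reaction is one neutral molecule with a five-membered ring. Its ring atoms are C7, N3, C5, C2 and C8. Two bonds are new there, C7-C8 and C5-C2. C8-C2 drops from a triple to a double bond, and the carbon-nitrogen triple bond of the ylide stands as a double bond. No link between two atoms is gone altogether. The changed group sits directly on C8, an atom whose bonds change: an alkyne carbon on the left-hand side, a ring carbon on the right-hand side. The fluorine of the 4-fluorophenyl member stands para to the ring carbon bonded to C8, on no atom whose bonds change and next to none.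

At neither level is a structure relaxed again: reactants and products stand as optimised at B3LYP-D3(BJ)/def2-SVP; both reaction energies are defined alike: the difference between the separate, relaxed molecules of the two sides, with the left-hand side subtracted; neither the kind of energy nor the medium changes: each number is an electronic reaction energy in the gas phase; two reaction energies within 1.0 kcal/mol of each other are too close to call; otherwise the more negative one is named as the lower. Taken at B3LYP-D3(BJ)/def2-SVP, the reaction energy is -92.0 kcal/mol in the 4-fluorophenyl member's case and -93.3 kcal/mol in the ethyl member's: a difference of 1.3 kcal/mol, and the ethyl member lies lower. The reaction energies at B3LYP-D3(BJ)/def2-TZVP are -86.3 kcal/mol (the 4-fluorophenyl member) and -87.3 kcal/mol (the ethyl member); the two differ by 1.0 kcal/mol: too close to call. Run the ethyl member's reaction forwards and the 4-fluorophenyl member's backwards, on paper: the energy of that exchange is the ethyl member's reaction energy less the 4-fluorophenyl member's. From B3LYP-D3(BJ)/def2-SVP to B3LYP-D3(BJ)/def2-TZVP, +5.7 kcal/mol is the shift of the 4-fluorophenyl member's reaction energy and +6.0 kcal/mol that of the ethyl member's: the difference goes from -1.3 kcal/mol to -1.0 kcal/mol, a change of 0.3 kcal/mol. The count for this class covers 330 pairs built from 305 reactions: this change of level shifts a reaction energy by 5.7 kcal/mol and the difference within a pair by 0.3 kcal/mol, median sizes; in eight pairs out of ten the difference changes by at most 0.6 kcal/mol; a lower member is named at B3LYP-D3(BJ)/def2-SVP in 193 pairs; at B3LYP-D3(BJ)/def2-TZVP that member stays lower in 174, gives way in none, and the call is too close in 19; the pairs counted for the class include this pair. On a further pair from this class, the difference at B3LYP-D3(BJ)/def2-SVP serves as the estimate at B3LYP-D3(BJ)/def2-TZVP, to within 0.6 kcal/mol eight times out of ten; the lower member stays the lower in 174 of 193 pairs that can be ranked; a difference changes by 0.3 kcal/mol in the median, a reaction energy on its own shifts by 5.7 kcal/mol: at least twice as much; agreement between the two settings is counted; the accuracy of either level is a separate matter. In this pair the difference changes by 0.3 kcal/mol, within the rule's 0.6 kcal/mol; the ranking that can be given at B3LYP-D3(BJ)/def2-SVP, with the ethyl member lower, is too close to call at B3LYP-D3(BJ)/def2-TZVP.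

How often such an estimate holds was counted on some computed cases of the class; for further cases it may hold less often.

With the geometries unchanged, a better level, ωB97M-V/def2-TZVP, gives reaction energies of -95.8 kcal/mol for the 4-fluorophenyl member and -96.4 kcal/mol for the ethyl member.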